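`Fc1c(F)c(F)c([N:2]=[N+:4]=[N-:7])c(F)c1F.C1C[CH:9]=[CH:8]O1`

Let us put up the bonds that have to be made, N2-C8 and N7-C9, on the reaction as drawn: `Fc1c(F)c(F)c([N:2]=[N+:4]=[N-:7])c(F)c1F.C1C[CH:9]=[CH:8]O1>>Fc1c(F)c(F)c([N:2]2[N:4]=[N:7][C@H:9]3CCO[C@@H:8]23)c(F)c1F`. N2 is the azide nitrogen that carries the ring with five fluorines, and C8 is the alkene carbon bonded to the ring oxygen. In the same step C8-C9 drops to a single bond, and N2-N4 drops to a single bond. N2, N4, N7, C9 and C8 end up in one new ring of five atoms. The step drawn here, read from left to right, is a 1,3-dipolar cycloaddition of an azide to an alkene.

What do we write on the board as the barrier of this step? Which kind of energy do we take, and from which zero do we count? How far apart do the answers lie?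

What follows is electronic energy at ωB97M-V/def2-TZVP on geometries from B3LYP-D3(BJ)/def2-SVP in the gas phase, with each barrier counted from the separated molecules, wherever nothing else is named. On that footing, the calculation gives the saddle point a barrier of 13.0 kcal/mol at ωB97M-V/def2-TZVP//B3LYP-D3(BJ)/def2-SVP in the gas phase, in electronic energy, above the separated molecules.

Now we walk along the kinds of energy. Next comes a barrier of 14.0 kcal/mol at ωB97M-V/def2-TZVP//B3LYP-D3(BJ)/def2-SVP in the gas phase, in electronic energy with zero-point energy, above the separated molecules. The following entry on our board is a barrier of 13.6 kcal/mol at ωB97M-V/def2-TZVP//B3LYP-D3(BJ)/def2-SVP in the gas phase, in enthalpy, above the separated molecules. Free energy opens a new line, with a barrier of 26.3 kcal/mol at ωB97M-V/def2-TZVP//B3LYP-D3(BJ)/def2-SVP in the gas phase, in free energy (harmonic, 1 atm), above the separated molecules.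

The treatment of low modes after Grimme gives each vibration an entropy between that of a harmonic oscillator and that of a free rotor, the softer the vibration, the closer to the rotor, while zero-point energy and enthalpy stay harmonic. With that treatment we write down a barrier of 27.6 kcal/mol at ωB97M-V/def2-TZVP//B3LYP-D3(BJ)/def2-SVP in the gas phase, in free energy (low modes after Grimme, 1 atm), above the separated molecules.

The standard state is the remaining entry in this column. Here we have a barrier of 24.5 kcal/mol at ωB97M-V/def2-TZVP//B3LYP-D3(BJ)/def2-SVP in the gas phase, in free energy (harmonic, 1 M), above the separated molecules, and beside it a barrier of 25.7 kcal/mol at ωB97M-V/def2-TZVP//B3LYP-D3(BJ)/def2-SVP in the gas phase, in free energy (low modes after Grimme, 1 M), above the separated molecules.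

Now the other question: where do we put the zero, at the separated molecules or at the complex that the two partners form? Counted from the complex of the two partners the barrier in electronic energy at B3LYP-D3(BJ)/def2-SVP in the gas phase is 9.0 kcal/mol higher than counted from the separated molecules. Keep basis-set superposition in mind: with a double-zeta basis, partners that sit close use each other's basis functions, so the complex and the saddle point both come out a few kcal/mol too low relative to the separated molecules. Let us return to the barrier itself, with the complex as our zero.

From there the calculation gives a barrier of 20.1 kcal/mol at ωB97M-V/def2-TZVP//B3LYP-D3(BJ)/def2-SVP in the gas phase, in electronic energy, above the complex of the two partners. The same zero carries a barrier of 22.2 kcal/mol at ωB97M-V/def2-TZVP//B3LYP-D3(BJ)/def2-SVP in the gas phase, in free energy (harmonic, 1 M), above the complex of the two partners.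

Where does the step lead? The path closes with a -31.0 kcal/mol reaction energy at ωB97M-V/def2-TZVP//B3LYP-D3(BJ)/def2-SVP in the gas phase, in electronic energy, between the minima at the two ends of the path. We also write down a -25.6 kcal/mol reaction energy at B3LYP-D3(BJ)/def2-SVP in the gas phase, in electronic energy, between the minima at the two ends of the path.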